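A bromine atom and a two-atom group occupy neighbouring carbons of a benzene ring in the reaction `Brc1cccc[c:7]1[N+:5]#[C-:6]>>Brc1cccc[c:7]1[C:6]#[N:5]`. The step drawn here, read from left to right, is a rearrangement of an isocyanide to a nitrile.

The reactant, `Brc1cccc[c:7]1[N+:5]#[C-:6]`, carries its isocyano group on the ring carbon C7 through nitrogen: N5 is the atom bonded to the ring, and C6 is the terminal atom of the group. The two atoms of the group are joined by a triple bond, with a formal positive charge on N5 and a formal negative charge on C6. Besides N5, C7 is bonded to two ring carbons. One of these bears the bromine atom, and the other bears a hydrogen atom. The bromine atom therefore stands directly beside the reacting ring carbon, and the remaining three ring carbons each bear a hydrogen atom.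

Reactant and product contain the same atoms, and two bonds change between them. C7-N5 breaks and C7-C6 forms, and both of these bonds have C7 as one end. The triple bond between the two atoms of the group is drawn on both sides of the arrow, and the drawing gives it no change. No bond of the ring is among the changes, and the bromine atom stays on its carbon. The drawing shows only the two end structures and leaves open the order of the two bond changes.

The product, `Brc1cccc[c:7]1[C:6]#[N:5]`, has a cyano group on the ring through the new bond C7-C6: C6 now bears C7 and N5, N5 is the terminal atom, and neither carries a formal charge.

In this class one molecule passes through the saddle point; level, geometries and harmonic frequencies: B3LYP-D3(BJ)/def2-SVP; an ideal gas, 298.15 K, 1 atm; barriers count from the reactant at its lowest located minimum. From electronic to Gibbs free energy a barrier adds three changes: zero-point energy, thermal enthalpy, and entropy times minus the temperature. The barrier goes from 42.3 kcal/mol in electronic energy to 40.9 kcal/mol in free energy: by -1.4 kcal/mol. 192 reactions of the class are counted: their median correction is -1.5 kcal/mol, and four of five run from -1.9 kcal/mol to -1.3 kcal/mol; here it lies inside that range. Among these reactions a correction of -1.5 kcal/mol brought the electronic barrier to the one in free energy, within a margin of 0.4 kcal/mol, in at least four cases in five. What the median correction gives here, 40.8 kcal/mol, misses the computed 40.9 kcal/mol by 0.1 kcal/mol: inside the margin.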